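Name the bonds that have to be made and broken by their atom labels, and read them off the reaction as drawn: `[H]/[N:7]=[CH:5]/[CH:8]=[C:1]=[NH:6].C=[CH2:3]>>[H]/[N:6]=[C:1](/[CH:8]=[CH:5]\[NH2:7])[CH:3]=C`. A carbon-carbon bond forms, a hydrogen-nitrogen bond forms, a carbon-hydrogen bond breaks, a carbon-carbon single bond becomes a double bond, a carbon-carbon double bond becomes a single bond and a carbon-nitrogen double bond becomes a single bond: this step and the other members of its class, steps that start from two molecules, taken from a public data set and computed anew, share this pattern of bonds. The sorting looks at the changing bonds and at which of them share an atom, at nothing beyond in the molecules; the members hold up to 9 non-hydrogen atoms.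

Take the chain molecule. What do you see in it? You see an open chain of five heavy atoms, running N7, C5, C8, C1, N6. N7 is doubly bonded to C5, C8 to C1 and C1 to N6, so C1 carries two double bonds and no hydrogen, while N7, C5, C8 and N6 each carry one hydrogen. And the partner? It is ethene: C3 is doubly bonded to an unlabelled methylene carbon, and H3 is one of the two hydrogens on C3.

Where do the two molecules join? C1-C3 forms, at the carbon that carries the two double bonds. Where does H3 end up? C3-H3 breaks, and N7-H3 is the new bond to that hydrogen. What happens along the chain? N7-C5 drops to a single bond, C8-C5 rises to a double bond, and C1-C8 drops to a single bond. At the saddle point, six of the seven named atoms form a ring, and the remaining labelled atom lies outside it. In the product, N7 bears two hydrogens as an amino group, and C1 bears a vinyl group through C3, which is left with one hydrogen.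

One level throughout, B3LYP-D3(BJ)/def2-SVP, geometries and harmonic frequencies included; 298.15 K, ideal gases at 1 atm each; in this class two molecules meet at the saddle point; each barrier is taken from the separated molecules. Zero-point energy, thermal enthalpy and entropy all change on the way up; the first two changes, and minus the temperature times the third, make the electronic barrier a free energy of activation. This step's barrier: 27.0 kcal/mol in electronic energy, 37.5 kcal/mol in free energy; the correction is +10.5 kcal/mol. By itself the entropy term is +12.1 kcal/mol: two molecules that moved freely are one unit at the saddle point, and that motion is now vibration. Among 48 steps of this class the correction runs from +8.0 kcal/mol to +11.2 kcal/mol in four cases of five, with +10.1 kcal/mol as its median; the step told here lies inside that range. A margin of 2.1 kcal/mol around the electronic barrier plus 10.1 kcal/mol took in at least four in five of these steps: keep it for a further step. This step's own sum, 37.1 kcal/mol, misses the computed 37.5 kcal/mol by 0.4 kcal/mol: inside the margin. With the geometries unchanged, a better level, ωB97M-V/def2-TZVP, gives this step an electronic barrier of 36.9 kcal/mol.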